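A blind forecast of this step starts from the drawing alone: the forecaster saw the structures, the bonds that change, the level and the medium, and it saw no number of the calculation. The reaction as drawn is `C1CC1[N+:3](=[CH2:6])[O-:1].C/[CH:9]=[CH:4]/[N+](=O)[O-]>>C[C@@H:9]1[CH2:6][N:3](C2CC2)[O:1][C@H:4]1[N+](=O)[O-]`. As drawn, from left to right, this step is a 1,3-dipolar cycloaddition of a nitrone to an alkene. Partner A is `[CH2:6]=[N+:3]([O-:1])C1CC1`, which bears O1, N3 and C6, and partner B is `C/[CH:9]=[CH:4]/[N+](=O)[O-]`, which bears C4 and C9.

In partner A, C6 is a methylene carbon joined by a double bond to N3, and N3 also carries O1 and a cyclopropyl ring. In partner B, C9 carries a methyl group, C4 carries a nitro group, and the two carbons share a double bond. Two bonds form, C6-C9 and O1-C4, and a five-membered ring closes through O1, N3, C6, C9 and C4. C6-N3 and C9-C4 each drop to a single bond. In the product, N3 keeps the cyclopropyl ring, C9 the methyl group and C4 the nitro group.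

The forecaster mistook C6 for the dipole's nucleophilic end, which in a nitrone is the oxygen. It reasoned that the nitro group should draw density out of the alkene and leave C9 as the electrophilic site. It expected negative charge to build at C4. The forecaster judged that a nucleophilic dipole and a strongly activated alkene should meet over a low barrier. The same polarity was expected to make C6-C9 the shorter forming bond at the transition state. O1-C4 was expected to stay longer, since oxygen, on that mistaken view of the nitrone, would be the less nucleophilic end, and C4 should be the charge-bearing carbon. The forecaster concluded that a low barrier and two long forming bonds would place the transition state early on the path.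

Unless the sentence names something else, read every energy as electronic energy at M06-2X/def2-TZVP on geometries from B3LYP-D3(BJ)/def2-SVP in the gas phase and every barrier as measured from the separated molecules. This step's numbers are for its endo transition state, which lies above the exo one. The optimised saddle point has a single imaginary frequency of 458i cm-1, and the path runs in one stage. The carbon end of the new ring shows C6-C9 measuring 1.97 Å at the transition state. The forecast of 2.18 Å for C6-C9 was 0.21 Å too long. The oxygen end of the ring shows O1-C4 measuring 2.29 Å. The forecast of 2.38 Å for O1-C4 was 0.09 Å too long, which counts as a hit. The finished ring has C6-C9 measuring 1.54 Å at the product end of the path and O1-C4 measuring 1.38 Å.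

Bond orders are Wiberg bond orders in the IAO basis, at B3LYP-D3(BJ)/def2-SVP. The two forming bonds carry a bond order of 0.52 for C6-C9 at the transition state and a bond order of 0.25 for O1-C4. The bonds already present in the partners carry a bond order of 1.27 for C6-N3, a bond order of 1.39 for C9-C4 and a bond order of 1.31 for N3-O1. C6-C9 has covered 52% of the way to its product bond order, and O1-C4 has covered 23% of the way to its product bond order. On average the two forming bonds stand at 38% of their change in bond order. The step has a synchronicity of 0.61 at the transition state. C6-C9 makes up 91% of the stretching of the two forming bonds in the imaginary mode, and O1-C4 makes up 9% of the stretching of the two forming bonds in the imaginary mode. On the position along the path, the blind forecast that the transition state would be early holds: the transition state is early.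

The frontier orbitals of the separate molecules pair up in two ways. Partner A brings the HOMO of partner A at -6.1 eV at B3LYP-D3(BJ)/def2-SVP and the LUMO of partner A at -0.7 eV at B3LYP-D3(BJ)/def2-SVP. Partner B brings the HOMO of partner B at -8.0 eV at B3LYP-D3(BJ)/def2-SVP and the LUMO of partner B at -2.4 eV at B3LYP-D3(BJ)/def2-SVP. The gap from the HOMO of partner A to the LUMO of partner B at B3LYP-D3(BJ)/def2-SVP, 3.7 eV, is smaller than the gap from the HOMO of partner B to the LUMO of partner A at B3LYP-D3(BJ)/def2-SVP, 7.2 eV.

The energy of the saddle geometry divides into what each partner pays in distortion and what the two partners receive in interaction. The 14.2 kcal/mol of electronic energy to distort partner A, the 13.4 kcal/mol of electronic energy to distort partner B and the electronic interaction energy of -24.0 kcal/mol between them add up to the barrier of 3.6 kcal/mol in electronic energy above the separated molecules at B3LYP-D3(BJ)/def2-SVP in the gas phase. Closing the ring comes with a reaction energy of -35.3 kcal/mol at M06-2X/def2-TZVP//B3LYP-D3(BJ)/def2-SVP in the gas phase, in electronic energy, between the separate, relaxed molecules of the two sides. The step then faces an 11.2 kcal/mol barrier at M06-2X/def2-TZVP//B3LYP-D3(BJ)/def2-SVP in the gas phase, in electronic energy, above the separated molecules. The blind forecast of 9.5 kcal/mol for the barrier in electronic energy above the separated molecules at M06-2X/def2-TZVP//B3LYP-D3(BJ)/def2-SVP in the gas phase was 1.7 kcal/mol too low, which counts as a hit.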